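Which bonds change in the step `NC[C:4](=[O:7])[CH:3](N)[OH:2]>>NC[CH:4]([OH:7])[C:3](N)=[O:2]`, how high is its barrier, and what margin belongs on a further step of the same kind? The bonds change in a ring of six atoms at the saddle point: C3, H3, C4, O7, H2 and O2, in that order round the ring. A class here gathers steps in which the same bonds change; in this step a carbon-hydrogen bond forms, a hydrogen-oxygen bond forms, a carbon-hydrogen bond breaks, a hydrogen-oxygen bond breaks, a carbon-oxygen single bond becomes a double bond and a carbon-oxygen double bond becomes a single bond; its fellow members are steps that start from one molecule, from two public data sets, recomputed here. Of a structure only the changing bonds, and which of them have an atom in common, decide on membership; 10 non-hydrogen atoms is the largest member's size. The reactant is an open chain of three carbons. C4 is a ketone carbon: it carries the double-bonded oxygen O7, an aminomethyl group and C3. C3 is a saturated carbon that bears an amino group, the hydroxyl oxygen O2 with its hydrogen H2, and the hydrogen H3. Both reacting hydrogens belong to the C3 end of the molecule as drawn: H3 on C3 itself, H2 on O2. C3-H3 breaks and C4-H3 forms, which hands H3 from C3 to the ketone carbon. O2-H2 breaks and O7-H2 forms, which hands H2 from O2 to the ketone oxygen. In the same step C3-O2 rises to a double bond and C4-O7 drops to a single bond. The product is an amide: C3 now bears the double-bonded O2 beside its amino group, and C4 is a saturated carbon with the former H3 and the new hydroxyl group of O7 and the former H2. Both barriers count from the minimum at the reactant end of the path, at B3LYP-D3(BJ)/def2-SVP in the gas phase, with geometries and harmonic frequencies of that level; in this class one molecule passes through the saddle point. Zero-point energy is what a molecule's vibrations keep at absolute zero; a barrier takes in its change from starting point to saddle point. In electronic energy the barrier is 37.1 kcal/mol, with zero-point energy 33.6 kcal/mol: this step's correction comes to -3.5 kcal/mol. The class is counted over 76 steps: their median correction is -4.2 kcal/mol, and four in five of them fall between -5.1 kcal/mol and -3.3 kcal/mol; the step told here lies inside that range. An estimate for a further step of the class: its electronic barrier with 4.2 kcal/mol taken off, give or take 0.9 kcal/mol; at least four counted steps in five bear that out. Here: 37.1 kcal/mol less 4.2 kcal/mol leaves 32.9 kcal/mol, against 33.6 kcal/mol computed: 0.7 kcal/mol apart, inside the margin.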